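`C1[C@@H]2[CH2:4][C@:8]2([CH3:1])[O:2]1`

Bond ledger for this step: C1-C4 forms, C1-C8 breaks, C8-C4 breaks. The whole thing, with labels, is `C1[C@@H]2[CH2:4][C@:8]2([CH3:1])[O:2]1>>C1[C@H]([CH2:4][CH3:1])[C-:8]=[O+:2]1`.

Reading the reactant `C1[C@@H]2[CH2:4][C@:8]2([CH3:1])[O:2]1` as drawn: C8 is the carbon that carries the methyl group C1, the ring oxygen O2 and the methylene C4. C4 and C8 are both members of the three-membered carbon ring, and that small ring shares an edge with the ring that holds O2. In the product `C1[C@H]([CH2:4][CH3:1])[C-:8]=[O+:2]1` the methyl carbon has left C8 and is attached to C4, so C4 and C1 now make up an ethyl group hanging on the neighbouring ring carbon. C8 keeps two ring neighbours only, is drawn with a negative formal charge, and its bond to O2 is drawn double, with the positive formal charge on O2. So C8-O2 gains double-bond character. The small ring is gone in the drawing of the product; the ring with O2 survives.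

At the saddle point, three of the four labelled atoms form a ring, and one of the changing bonds lies outside that ring.

All stationary points, meaning the saddle point and the minima on both sides of it, were optimised at B3LYP-D3(BJ)/def2-SVP. Every other level below is a single point on those same structures. Convention for these notes: unless something else is named, an energy here is an electronic energy at B3LYP-D3(BJ)/def2-SVP in the gas phase, and a barrier is counted from the minimum at the reactant end of the path.

Questions to keep in mind. How high is the barrier for moving a methyl group while a ring bond is given up in the same step? How does the number differ when the level is swapped and the structures are kept? What is the share of the dispersion term?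

Shifts before absolute values. Starting with the dispersion term: at B3LYP-D3(BJ)/def2-SVP, in electronic energy, the D3(BJ) dispersion term moves the barrier, counted from the minimum at the reactant end of the path, by 0.4 kcal/mol, which counts as about the same. Next, the first of the two levels with the other basis set: in electronic energy in the gas phase, the change from B3LYP-D3(BJ)/def2-SVP to M06-2X/def2-TZVP//B3LYP-D3(BJ)/def2-SVP moves the barrier, counted from the minimum at the reactant end of the path, by 0.1 kcal/mol, which counts as about the same. Then the remaining level: in electronic energy in the gas phase, the change from B3LYP-D3(BJ)/def2-SVP to ωB97M-V/def2-TZVP//B3LYP-D3(BJ)/def2-SVP lowers the barrier, counted from the minimum at the reactant end of the path, by 1.2 kcal/mol.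

Now the energy change from end to end, at the geometry's own level. The computed path has a reaction energy in electronic energy between the minima at the two ends of the path at B3LYP-D3(BJ)/def2-SVP in the gas phase that comes to 32.6 kcal/mol. With the dispersion term left out, the same structures show a reaction energy in electronic energy between the minima at the two ends of the path at B3LYP/def2-SVP//B3LYP-D3(BJ)/def2-SVP in the gas phase that comes to 33.1 kcal/mol. The next level yields a reaction energy in electronic energy between the minima at the two ends of the path at M06-2X/def2-TZVP//B3LYP-D3(BJ)/def2-SVP in the gas phase that comes to 35.1 kcal/mol. For the remaining level I note a reaction energy in electronic energy between the minima at the two ends of the path at ωB97M-V/def2-TZVP//B3LYP-D3(BJ)/def2-SVP in the gas phase that comes to 31.2 kcal/mol.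

Finally the barriers themselves, for quoting with the level attached: the barrier in electronic energy above the minimum at the reactant end of the path in the gas phase, always with the saddle point and the minima on both sides as optimised at B3LYP-D3(BJ)/def2-SVP, comes to 91.0 kcal/mol at B3LYP-D3(BJ)/def2-SVP, 91.4 kcal/mol at B3LYP/def2-SVP, 91.2 kcal/mol at M06-2X/def2-TZVP and 89.8 kcal/mol at ωB97M-V/def2-TZVP.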